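The ring of six atoms in which the bonds change takes shape in the labelled reaction `Br/[CH:5]=[CH:7]/[CH:1]=[CH2:8].O=C[C:4](Br)=[CH2:3]>>O=C[C@:4]1(Br)[CH2:8][CH:1]=[CH:7][C@H:5](Br)[CH2:3]1`. As drawn, from left to right, this step is a Diels-Alder reaction. On the left stand two molecules. The first, `[CH2:8]=[CH:1]/[CH:7]=[CH:5]/Br`, is a bromobutadiene: its chain of four carbons carries the double bonds C8-C1 and C7-C5, joined through the single bond C1-C7, with C8 as a methylene end and a bromine atom on C5. The second, `[CH2:3]=[C:4](Br)C=O`, is a brominated propenal: its double bond C4-C3 has C3 as a methylene end, and C4 bears both a bromine atom and the formyl group. On the right stands one molecule, `O=C[C@:4]1(Br)[CH2:8][CH:1]=[CH:7][C@H:5](Br)[CH2:3]1`, a cyclohexene. Two bonds form, C8-C4 and C5-C3, and both are new on the product side. As drawn, no bond breaks outright. C1-C7 rises to a double bond, and C8-C1, C7-C5 and C4-C3 each drop to a single bond. C4 and C5 are stereocentres in the product, each drawn with a defined configuration. The transition state of this step is endo, with the formyl group as the reference group, and s-cis: the carbonyl oxygen lies on the same side of its bond to C4 as the double bond C4-C3. In this class two molecules become one; the level is B3LYP-D3(BJ)/def2-SVP in the gas phase, for geometries and harmonic frequencies too; a reaction energy here is the product side's energy less the reactant side's, taken between the separate, relaxed molecules of the two sides. A correction of +5.2 kcal/mol leads from this step's reaction energy of -50.0 kcal/mol in electronic energy to -44.8 kcal/mol with zero-point energy. The correction is a change in zero-point energy, the energy that every vibration keeps even at absolute zero: one molecule made from two has more vibrations than the two had together. Taking every class together, over 22,029 computed steps in which two molecules become one, none larger than 28 non-hydrogen atoms, around a median of +4.5 kcal/mol, four in five of the corrections lie from +3.4 kcal/mol to +5.6 kcal/mol; for a similar step of a class not counted here: add 4.5 kcal/mol to its electronic reaction energy; margin 1.1 kcal/mol. That count is mostly of cycloadditions, though, and a whole class of any kind can lie outside its margin. +5.1 kcal/mol is the median correction of 4,083 counted steps of this one class; four in five of them lie from +3.6 kcal/mol to +5.6 kcal/mol; the step told here stands inside that range. With the class known, add 5.1 kcal/mol to a further step's electronic reaction energy to get the one with zero-point energy, with a margin of 1.5 kcal/mol, as far as that range reaches from the median; it is the correction's spread that the margin measures: how accurate the reaction energy is at this level is another matter. Worked on this step, the rule by the count of molecules gives -45.5 kcal/mol; computed: -44.8 kcal/mol; 0.7 kcal/mol apart, inside the count's margin of 1.1 kcal/mol. The class's rule, worked likewise: -50.0 kcal/mol plus 5.1 kcal/mol gives -44.9 kcal/mol, 0.1 kcal/mol from the computed -44.8 kcal/mol, inside the class's margin of 1.5 kcal/mol; here the class's rule comes nearer.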